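`FC(F)[C:2]#[N+:5][N-:3][C:1](C1CC1)=[O:8]`

Bond to make: C2-O8, in `FC(F)[C:2]#[N+:5][N-:3][C:1](C1CC1)=[O:8]>>FC(F)[c:2]1[o:8][c:1](C2CC2)[n:3][n:5]1`. No bond breaks as drawn. Reading the two sides: the reactant is an open chain with formal charges, plus on N5 and minus on N3, with a difluoromethyl group on C2 and a cyclopropyl group on C1. C2-N5 is drawn as a triple bond on the left and is a ring bond on the right. C1-O8 drops to a single bond, and N3-C1 gains double-bond character. O8 bonds to C2, so a ring closes. The product carries no formal charges and has a five-membered ring.

As drawn, from left to right, this step is a ring closure of an N-acyl nitrile imine to a 1,3,4-oxadiazole.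

Questions to keep in front of me: how high is the climb to the saddle point, and does that figure stay put when the kind of energy changes? And from which starting point is it counted?

For the numbers below, here the level is ωB97M-V/def2-TZVP//B3LYP-D3(BJ)/def2-SVP in the gas phase, energies are told in electronic energy and a barrier is measured from the reactant at its lowest located minimum, save where something else is named. On that footing the calculation has a barrier of 6.2 kcal/mol above the reactant at its lowest located minimum, in electronic energy at ωB97M-V/def2-TZVP//B3LYP-D3(BJ)/def2-SVP in the gas phase.

Now through the kinds of energy, one at a time, starting from that bare electronic number. Zero-point energy comes next, with a barrier of 5.7 kcal/mol above the reactant at its lowest located minimum, in electronic energy with zero-point energy at ωB97M-V/def2-TZVP//B3LYP-D3(BJ)/def2-SVP in the gas phase. Alongside that, at B3LYP-D3(BJ)/def2-SVP in the gas phase, electronic energy with zero-point energy in place of electronic energy moves the barrier, counted from the reactant at its lowest located minimum, by 0.5 kcal/mol: the two values count as about the same. Enthalpy puts the saddle point at a barrier of 5.2 kcal/mol above the reactant at its lowest located minimum, in enthalpy at ωB97M-V/def2-TZVP//B3LYP-D3(BJ)/def2-SVP in the gas phase. Harmonic free energy comes out at a barrier of 6.2 kcal/mol above the reactant at its lowest located minimum, in free energy (harmonic, 1 atm) at ωB97M-V/def2-TZVP//B3LYP-D3(BJ)/def2-SVP in the gas phase. Swapping in the low-mode treatment gives a barrier of 6.1 kcal/mol above the reactant at its lowest located minimum, in free energy (low modes after Grimme, 1 atm) at ωB97M-V/def2-TZVP//B3LYP-D3(BJ)/def2-SVP in the gas phase. Alongside it, at B3LYP-D3(BJ)/def2-SVP in the gas phase, free energy (low modes after Grimme, 1 atm) in place of electronic energy moves the barrier, counted from the reactant at its lowest located minimum, by 0.1 kcal/mol: the two values count as about the same.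

The standard state remains. The standard state of a free energy for dissolved species is the reference concentration at which every species is taken to stand. On that reference the harmonic treatment gives a barrier of 6.2 kcal/mol above the reactant at its lowest located minimum, in free energy (harmonic, 1 M) at ωB97M-V/def2-TZVP//B3LYP-D3(BJ)/def2-SVP in the gas phase. The low-mode version comes to a barrier of 6.1 kcal/mol above the reactant at its lowest located minimum, in free energy (low modes after Grimme, 1 M) at ωB97M-V/def2-TZVP//B3LYP-D3(BJ)/def2-SVP in the gas phase.

Then the starting point of the count. Everything so far runs from the reactant at its lowest located minimum. The minimum at the reactant end of the path is a starting point of its own. Counted from it, the climb comes out as a barrier of 5.3 kcal/mol above the minimum at the reactant end of the path, in electronic energy at ωB97M-V/def2-TZVP//B3LYP-D3(BJ)/def2-SVP in the gas phase.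

Last, where the step leads. The step shows a -43.2 kcal/mol reaction energy between the minima at the two ends of the path, in electronic energy at ωB97M-V/def2-TZVP//B3LYP-D3(BJ)/def2-SVP in the gas phase. The path also has a -32.9 kcal/mol reaction energy between the minima at the two ends of the path, in electronic energy at B3LYP-D3(BJ)/def2-SVP in the gas phase.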